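On seeing the two structures, the forecaster thought first of the carbon-nitrogen double bond and of how plain it looked: neutral, unactivated, with alkyl groups on both ends. Let me set the step down before I follow that thought. Here it is: `Cl[C:8]([CH:9]=[CH2:1])=[CH2:7].CC/[CH:5]=[N:4]/C>>CC[C@@H:5]1[CH2:1][CH:9]=[C:8](Cl)[CH2:7][N:4]1C`. The step drawn here, read from left to right, is a hetero-Diels-Alder reaction of a diene with a heterodienophile. Partner A is `[CH2:1]=[CH:9][C:8](=[CH2:7])Cl`, which bears C1, C7, C8 and C9, and partner B is `CC/[CH:5]=[N:4]/C`, which bears N4 and C5.

I read the drawing atom by atom. The chlorine sits on C8. C7 is the methylene end next to it. C1 is the methylene end beyond C9, remote from the chlorine. On the other side, C5 carries the ethyl group and N4 carries the methyl group. Two bonds form, C1-C5 and C7-N4. C9-C8 rises to a double bond. C1-C9, C8-C7 and C5-N4 each drop to a single bond. The product is a six-membered ring that keeps its chlorine on C8.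

Now I follow the forecaster. The forecaster reasoned that an imine with alkyl groups on carbon and nitrogen should find no strong frontier-orbital match with the diene. The forecaster expected a slow step, with a barrier to match. The forecaster judged the imine carbon to be the more electrophilic end. The forecaster expected C1-C5 to be the shorter of the two, with C1 as the terminus remote from the chlorine. It expected C7-N4 to lag. The forecaster pictured both distances still beyond bonding and the diene only partly pyramidalized. It concluded that the transition state should be central.

Now the calculation. What kind of path is this? The path runs in one stage. Where are the atoms at the saddle point? I take the carbon-carbon contact, and the optimised structure has C1-C5 measuring 2.54 Å at the transition state. The forecast of 2.15 Å for C1-C5 is 0.39 Å shorter than the calculated value. Now the nitrogen end, where the computed geometry has C7-N4 measuring 1.89 Å. The forecast of 2.45 Å for C7-N4 is 0.56 Å longer than the calculated value. For scale, the finished ring has C1-C5 measuring 1.54 Å at the product end of the path and C7-N4 measuring 1.45 Å.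

Distances are one view. I want a second. Charges are IAO charges and bond orders are Wiberg bond orders in the IAO basis, at B3LYP-D3(BJ)/def2-SVP. The two new contacts show C1-C5 with a bond order of 0.24 at the transition state and C7-N4 with a bond order of 0.51. Inside the diene frame I find C9-C8 with a bond order of 1.32, C1-C9 with a bond order of 1.60 and C8-C7 with a bond order of 1.37. The imine bond shows C5-N4 with a bond order of 1.58.

How far has each new bond travelled? C1-C5 has made 24% of its change in bond order, and C7-N4 has made 50% of its change in bond order. At the transition state, C1-C5 is less advanced than C7-N4. I note a synchronicity of 0.65 at the transition state. On average the two forming bonds stand at 37% of their change in bond order at the transition state. The blind forecast that the transition state would be central does not hold: the transition state is early.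

Charge is my next question. Partner B has given up 0.08 e of charge at the transition state, and partner A has taken up 0.08 e of charge at the transition state. At the carbon end of the nitrogen contact, I compare C7 with a charge of -0.28 e at the reactant end of the path with C7 with a charge of -0.17 e at the transition state. At the nitrogen itself, I compare N4 with a charge of -0.26 e at the reactant end of the path with N4 with a charge of -0.20 e at the transition state.

Energies remain. Unless something else is named, barriers are counted from the separated molecules and given in enthalpy, in the gas phase, at B3LYP-D3(BJ)/def2-TZVP//B3LYP-D3(BJ)/def2-SVP. What does the step release overall? For the whole step, the calculation gives a -21.4 kcal/mol reaction energy at B3LYP-D3(BJ)/def2-TZVP//B3LYP-D3(BJ)/def2-SVP in the gas phase, in enthalpy, between the separate, relaxed molecules of the two sides. How is the climb built? The 21.0 kcal/mol of electronic energy to distort partner A, the 7.4 kcal/mol of electronic energy to distort partner B and the electronic interaction energy of -10.2 kcal/mol between them add up to the barrier of 18.2 kcal/mol in electronic energy above the separated molecules at B3LYP-D3(BJ)/def2-SVP in the gas phase.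

One figure remains. The climb comes out as a barrier of 23.1 kcal/mol at B3LYP-D3(BJ)/def2-TZVP//B3LYP-D3(BJ)/def2-SVP in the gas phase, in enthalpy, above the separated molecules. The blind forecast of 28.0 kcal/mol for the barrier in enthalpy above the separated molecules at B3LYP-D3(BJ)/def2-TZVP//B3LYP-D3(BJ)/def2-SVP in the gas phase lies 4.9 kcal/mol over the calculated value. For steps of this kind the more reliable ωB97M-V/def2-TZVP puts the reaction energy about 8 kcal/mol lower than B3LYP-D3(BJ)/def2-TZVP does, which would make it about -29 kcal/mol in enthalpy for this step.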